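How high is the barrier of the step `CCC/[CH:3]=[S+:5]/[O-:2].FC(F)(F)[C:8]#[CH:7]>>CCC[C@@H:3]1[S:5][O:2][C:8](C(F)(F)F)=[CH:7]1`, how long are the two forming bonds at its transition state, and how far along the path does that transition state stand?

The forecaster thought of the sulfine as a dipole, with C3 and O2 as its two ends and the positively charged S5 in the middle. The step drawn here, read from left to right, is a 1,3-dipolar cycloaddition of a sulfine (a thiocarbonyl oxide) to an alkyne. Partner A is `CCC/[CH:3]=[S+:5]/[O-:2]`, which bears O2, C3 and S5, and partner B is `[CH:7]#[C:8]C(F)(F)F`, which bears C7 and C8.

The structures can be read directly. In partner A, S5 carries O2 and is joined to C3, and C3 bears the propyl chain. In partner B, C7 is the terminal carbon of the triple bond, and C8 bears the trifluoromethyl group. Two new bonds must form, C3-C7 and O2-C8. The product as drawn holds a five-membered ring. In that ring C7-C8 is drawn as a double bond, while C3-S5 and S5-O2 are drawn as single bonds.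

The forecaster reasoned that the trifluoromethyl group should pull density out of the triple bond and leave C7, the carbon remote from it, as the more electrophilic site. It reasoned that C3 should carry the larger share of the highest occupied orbital, since O2 was bound to positive sulfur and would hold its charge tightly. The forecaster expected C3 reaching for C7 to be the main interaction, with C3-C7 more advanced than O2-C8. At the transition state the C3-C7 distance should therefore be the shorter one and O2-C8 the longer one. Turning a triple bond and the pi system of the sulfine into two sigma bonds and a ring should release a great deal of energy, so the forecaster expected an early transition state with both forming bonds still long. The forecaster inferred its barrier above the weakly bound complex from two points: sulfines should be reactive dipoles, and the alkyne should be activated.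

Now to the calculation, beginning with the shape of the path. The path runs in one stage, through a transition state with a single imaginary frequency of 422i cm-1. The reacting atoms at that point form a ring of five atoms.

The optimised transition state holds C3-C7 at 2.24 Å at the transition state. The forecast of 2.20 Å for C3-C7 is 0.04 Å shorter than the calculated value and counts as a hit. For the carbon-oxygen contact the same structure has O2-C8 at 2.13 Å, and the forecast of 2.50 Å for O2-C8 is 0.37 Å longer than the calculated value. The guess that C3-C7 would be the shorter of the two distances does not hold. The two bonds go on to C3-C7 at 1.51 Å at the product end of the path and O2-C8 at 1.35 Å.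

Bonding is the next question, and by bond order is meant the Wiberg bond order in the IAO basis, by charge the IAO charge, at B3LYP-D3(BJ)/def2-SVP. The two forming bonds show C3-C7 with a bond order of 0.34 at the transition state and O2-C8 with a bond order of 0.29. The other three bonds of the ring show C3-S5 with a bond order of 1.36, C7-C8 with a bond order of 2.50 and S5-O2 with a bond order of 1.17. C3-C7 stands at 33% of its change in bond order, and O2-C8 stands at 26% of its change in bond order. The two forming bonds have made 29% of their change in bond order on average. As for the position of the transition state, the blind forecast that the transition state would be early holds: the transition state is early.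

The frontier orbitals and the flow of charge come next. The two orbitals that face each other are the HOMO of partner A at -6.7 eV at B3LYP-D3(BJ)/def2-SVP and the LUMO of partner B at -0.3 eV at B3LYP-D3(BJ)/def2-SVP. The gap from the HOMO of partner A to the LUMO of partner B at B3LYP-D3(BJ)/def2-SVP, 6.4 eV, is smaller than the gap from the HOMO of partner B to the LUMO of partner A at B3LYP-D3(BJ)/def2-SVP, 6.9 eV. Between the partners, partner A has given up 0.04 e of charge at the transition state, and partner B has taken up 0.04 e of charge at the transition state.

What remains is the energy. Energies are given in electronic energy with zero-point energy at ωB97M-V/def2-TZVP//B3LYP-D3(BJ)/def2-SVP in the gas phase, unless something else is named, and a barrier is counted from the complex of the two partners. Across the whole path the calculation has a reaction energy in electronic energy with zero-point energy between the minima at the two ends of the path at ωB97M-V/def2-TZVP//B3LYP-D3(BJ)/def2-SVP in the gas phase that comes to -49.9 kcal/mol. For the climb to the transition state, the barrier in electronic energy with zero-point energy above the complex of the two partners in the gas phase, always with the saddle point and the minima on both sides as optimised at B3LYP-D3(BJ)/def2-SVP, comes to 13.7 kcal/mol at B3LYP-D3(BJ)/def2-SVP, 13.5 kcal/mol at B3LYP-D3(BJ)/6-31G(d), 21.6 kcal/mol at M06-2X/def2-TZVP, 17.4 kcal/mol at PBE0-D3(BJ)/def2-TZVP and 21.2 kcal/mol at ωB97M-V/def2-TZVP. The blind forecast of 13.0 kcal/mol for the barrier in electronic energy with zero-point energy above the complex of the two partners at ωB97M-V/def2-TZVP//B3LYP-D3(BJ)/def2-SVP in the gas phase lies 8.2 kcal/mol under the calculated value.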